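`C=C/[CH:3]=[CH:8]\[CH:9]=[CH:2]/[CH2:5]c1ccoc1>>C=C[CH2:3]/[CH:8]=[CH:9]\[CH:2]=[CH:5]\c1ccoc1`

`C=C/[CH:3]=[CH:8]\[CH:9]=[CH:2]/[CH2:5]C(F)F>>C=C[CH2:3]/[CH:8]=[CH:9]\[CH:2]=[CH:5]\C(F)F`

Read from left to right, both reactions drawn here are of one class: each is a [1,5]-sigmatropic hydrogen shift.

The same open-chain triene skeleton runs through the 3-furyl member and the difluoromethyl member: a vinyl group stands on C3, C8-C3 is a double bond, C9-C8 a single bond, C2-C9 a double bond and C5-C2 a single bond. At the end of this chain, C5 is a saturated carbon that bears H5 and the varied group. In both reactions H5-C3 forms and H5-C5 breaks, which carries H5 along the five carbons C5, C2, C9, C8 and C3. In the same step, C5-C2 rises to a double bond, C2-C9 drops to a single bond, C9-C8 rises to a double bond and C8-C3 drops to a single bond. The one group that differs is bonded directly to C5, the atom that loses its bond to H5. The 3-furyl group is a five-membered ring of four carbons and one oxygen. The difluoromethyl group is a single carbon with two fluorines and one hydrogen. In each product, C3 is a methylene carbon that links the vinyl group to a conjugated diene running from C8 to C5, and the varied group stands on C5, now a carbon of a double bond.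

No structure is optimised anew for the other kind of energy: geometries and harmonic frequencies are those of B3LYP-D3(BJ)/def2-SVP; either member's barrier starts from the reactant at its lowest located minimum; two barriers that lie 1.0 kcal/mol or less apart count as too close to call; the level and the medium stay the same throughout: B3LYP-D3(BJ)/def2-SVP, in the gas phase; 298.15 K and 1 atm, ideal gas, are the conditions of the free energies.

In electronic energy, the 3-furyl member has a barrier of 36.4 kcal/mol and the difluoromethyl member one of 40.3 kcal/mol, a gap of 3.9 kcal/mol with the 3-furyl member as the lower.

The 3-furyl member comes to a barrier of 35.0 kcal/mol in free energy, the difluoromethyl member to one of 38.3 kcal/mol; the gap is 3.3 kcal/mol, and the lower barrier is the 3-furyl member's.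

The barriers move by -1.4 kcal/mol for the 3-furyl member and by -2.0 kcal/mol for the difluoromethyl member between electronic energy and free energy: the gap (the difluoromethyl member's barrier less the 3-furyl member's) goes from +3.9 kcal/mol to +3.3 kcal/mol and so moves by 0.6 kcal/mol.

Among 243 counted pairs that 139 reactions of the class form, the median size of a barrier's move is 1.7 kcal/mol, that of a gap's move 0.3 kcal/mol; 0.7 kcal/mol or less is the move of eight gaps in ten; 113 of the pairs have a gap that is called in electronic energy: in free energy the order is kept in 102 of these, turned round in none and too close to call in 11; this pair is one of those counted.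

When a further pair of the class is taken up, take the gap in electronic energy as the estimate of the gap in free energy, usually to within 0.7 kcal/mol; a single barrier is another matter: its median move, 1.7 kcal/mol, is at least twice the gap's, 0.3 kcal/mol; how true the harmonic treatment is lies outside these numbers.

With 0.6 kcal/mol, the move of this pair's gap lies within the allowance of 0.7 kcal/mol; and the order stands: the lower barrier is the 3-furyl member's in electronic energy and in free energy.

How often such an estimate holds was counted on some computed cases of the class; for further cases it may hold less often.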